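`C/[C:2]([CH:3]=[CH2:9])=[CH:7]\N`

The bonds change in a ring of four atoms at the saddle point, C2, C3, C9 and C7, and the step as drawn is `C/[C:2]([CH:3]=[CH2:9])=[CH:7]\N>>C[C:2]1=[CH:3][CH2:9][C@@H:7]1N`. This step is classed by the bonds that change in it: a carbon-carbon bond forms, a carbon-carbon single bond becomes a double bond and two carbon-carbon double bonds become single bonds; the other members are steps that start from one molecule, taken from a public data set and computed anew, that share this pattern. For the class it counts which bonds change and which of them share an atom, nothing else in the molecule; no member has more than 10 non-hydrogen atoms. The reactant is an open-chain diene: four carbons in a row, C9, C3, C2 and C7, with the double bonds C3-C9 and C2-C7 on either side of the single bond C2-C3. C9 is the bare methylene end, with two hydrogens. C3 carries one hydrogen. C2 carries the methyl group and no hydrogen. C7, at the other end of the chain, carries one hydrogen and a primary amino group, so a nitrogen stands directly on a reacting carbon. The two chain ends meet and C7-C9 forms. C2-C7 drops to a single bond, C3-C9 drops to a single bond, and C2-C3 rises to a double bond. The product is a cyclobutene, and what is new in it is the four-membered carbon ring: C7 now bears C9, C2, its hydrogen and the amino group, and is a stereocentre as drawn; C9 is a ring methylene; C2 and C3 are the two ring carbons of the double bond, with the methyl group on C2. Both barriers count from the minimum at the reactant end of the path, at B3LYP-D3(BJ)/def2-SVP in the gas phase, with geometries and harmonic frequencies of that level; in this class one molecule passes through the saddle point. A barrier with zero-point energy is the electronic barrier plus the change in the energy that vibrations retain at absolute zero. This step's barrier goes from 35.9 kcal/mol in electronic energy to 35.0 kcal/mol with zero-point energy: by -0.9 kcal/mol. Among 344 steps of this class the correction runs from -1.8 kcal/mol to -0.8 kcal/mol in four cases of five, with -1.3 kcal/mol as its median; the step told here lies inside that range. For a further step of the class: its electronic barrier less 1.3 kcal/mol, margin 0.5 kcal/mol: enough in at least four of five counted steps. 35.9 kcal/mol less 1.3 kcal/mol leaves 34.6 kcal/mol; computed: 35.0 kcal/mol; the gap, 0.4 kcal/mol, lies inside the margin.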